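The reactant `C[C:2](C)([O:4][CH:1]=[CH2:3])[CH:5]=[CH2:7]` holds an oxygen atom, O4, between two carbon groups. On one side O4 carries a vinyl group made of C1 and C3. On the other side it is bonded to C2, which bears two methyl groups and a second vinyl group made of C5 and C7. The product `C[C:2](C)=[CH:5][CH2:7][CH2:3][CH:1]=[O:4]` has an aldehyde at C1 and O4, and the two methyl groups now sit on a double bond.

Which bonds must change to get from one drawing to the other? C3-C7 forms and O4-C2 breaks. C1-O4 rises to a double bond, and so does C2-C5. C3-C1 drops to a single bond, and so does C5-C7. The six reacting atoms form a ring at the transition state, and its shape is a chair.

What would one expect from the structures alone? The forecaster reasoned that the two methyl groups on C2 would stabilize partial positive charge there as the carbon-oxygen bond stretches. It reasoned that they would also weaken this bond. The forecaster thought that the product side should gain from the more substituted alkene. From both effects it expected a barrier below that of the parent ether without methyl groups. The forecaster expected the cleavage at oxygen to run ahead of the making of the carbon-carbon bond. It still expected a single transition state with no intermediate. The forecaster judged that a stretched breaking bond and a still long forming bond should average to a middle position on the path.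

Now the path itself, from the reactant end. Two conventions come first: what follows is electronic energy at B3LYP-D3(BJ)/def2-SVP in the gas phase wherever nothing else is named, with each barrier counted from the minimum at the reactant end of the path. Also, the charges are IAO charges and the bond orders are of Wiberg's kind, in the IAO basis.

Where do the two ends of the ring stand at the start of the stretch? The calculation finds that at 1% of the stretch of the path in which the bonds change the electronic energy at B3LYP-D3(BJ)/def2-SVP in the gas phase is 10.3 kcal/mol above the minimum at the reactant end of the path, with C3-C7 at 2.79 Å (bond order 0.04), O4-C2 at 1.50 Å (0.83).

The next thing to watch is the distance between O4 and C2 against the distance between the two methylene ends, at the top of the profile. There, at 42% of that stretch the energy is 22.9 kcal/mol, with C3-C7 at 2.41 Å (bond order 0.28), O4-C2 at 1.98 Å (0.37).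

Where on the path is this summit? The calculation shows that the transition state lies at 42% of the stretch of the path in which the bonds change. On the position, the blind forecast that the transition state would be central holds: judged by how far the bond changes have come, the transition state is central.

Do the two sigma bonds change side by side? The calculation finds that O4-C2 reaches half of its change at 36% of the stretch of the path in which the bonds change, and that C3-C7 reaches half of its change at 59% of that stretch. On the sequence, the blind forecast that O4-C2 would change before C3-C7 along the path holds: along the path C3-C7 lags behind O4-C2.

Does the path pause anywhere between these two events? On the shape of the path, the forecast that the path would run in one stage holds: along the path the bonds change in one stage.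

How high is the climb? The calculation gives a barrier of 22.9 kcal/mol in electronic energy above the minimum at the reactant end of the path at B3LYP-D3(BJ)/def2-SVP in the gas phase. On the same geometries a second functional gives a barrier of 29.5 kcal/mol in electronic energy above the minimum at the reactant end of the path at ωB97M-V/def2-TZVP//B3LYP-D3(BJ)/def2-SVP in the gas phase. As for the height, the blind forecast of 27.0 kcal/mol for the barrier in electronic energy above the minimum at the reactant end of the path at B3LYP-D3(BJ)/def2-SVP in the gas phase came out 4.1 kcal/mol too high.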